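`C1CC1[N+:5](=[CH2:3])[O-:7].COC[N:1]=[CH2:6]`

Two bonds have to be made here, C3-C6 and O7-N1, and the reaction as drawn is `C1CC1[N+:5](=[CH2:3])[O-:7].COC[N:1]=[CH2:6]>>COC[N:1]1[O:7][N:5](C2CC2)[CH2:3][CH2:6]1`. No bond is drawn as breaking outright. C3-N5 drops to a single bond, and C6-N1 drops to a single bond. The nitrone `[CH2:3]=[N+:5]([O-:7])C1CC1` brings its methylene carbon C3, its nitrogen N5 with the cyclopropyl group, and its oxygen O7. The imine `[CH2:6]=[N:1]COC` brings its methylene carbon C6 and its nitrogen N1 with the methoxymethyl group. The product `COCN1CCN(C2CC2)O1` carries a five-membered ring, with nitrogen, oxygen and nitrogen in a row and two carbons closing it. As drawn, from left to right, this step is a 1,3-dipolar cycloaddition of a nitrone to an imine. This way round is computed here as a rival to the other one; whether partners of these two kinds take it in an experiment is not said here.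

A synthetic chemist wants one number for the climb to the saddle point, and this transition state has the exo shape. Which number, though? How high is the barrier, what happens to it when the kind of energy changes, and where does the count begin?

What follows is electronic energy at ωB97M-V/def2-TZVP on geometries from B3LYP-D3(BJ)/def2-SVP in the gas phase wherever nothing else is named, with each barrier counted from the separated molecules. On that footing the calculation gives a 19.1 kcal/mol barrier in electronic energy above the separated molecules at ωB97M-V/def2-TZVP//B3LYP-D3(BJ)/def2-SVP in the gas phase.

Now for the kinds of energy. Zero-point energy is the vibrational energy that a molecule keeps even in its lowest state. Counting it in, the step shows a 21.1 kcal/mol barrier in electronic energy with zero-point energy above the separated molecules at ωB97M-V/def2-TZVP//B3LYP-D3(BJ)/def2-SVP in the gas phase. Enthalpy is the next term, and there the step has a 20.4 kcal/mol barrier in enthalpy above the separated molecules at ωB97M-V/def2-TZVP//B3LYP-D3(BJ)/def2-SVP in the gas phase. Free energy comes next, with a 33.6 kcal/mol barrier in free energy (harmonic, 1 atm) above the separated molecules at ωB97M-V/def2-TZVP//B3LYP-D3(BJ)/def2-SVP in the gas phase. The same move can be put as a shift: going from electronic energy to free energy (harmonic, 1 atm) at B3LYP-D3(BJ)/def2-SVP in the gas phase raises the barrier, counted from the separated molecules, by 14.5 kcal/mol. A different handling of the low modes brings a 34.3 kcal/mol barrier in free energy (low modes after Grimme, 1 atm) above the separated molecules at ωB97M-V/def2-TZVP//B3LYP-D3(BJ)/def2-SVP in the gas phase. The standard state is the remaining switch, with a 31.7 kcal/mol barrier in free energy (harmonic, 1 M) above the separated molecules at ωB97M-V/def2-TZVP//B3LYP-D3(BJ)/def2-SVP in the gas phase. Both switches thrown at once bring a 32.4 kcal/mol barrier in free energy (low modes after Grimme, 1 M) above the separated molecules at ωB97M-V/def2-TZVP//B3LYP-D3(BJ)/def2-SVP in the gas phase.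

All of these numbers start from the separated molecules. What is the climb to the same saddle point from the other starting point? In the calculation it is a 24.4 kcal/mol barrier in electronic energy above the complex of the two partners at ωB97M-V/def2-TZVP//B3LYP-D3(BJ)/def2-SVP in the gas phase. The free-energy counterpart is a 27.8 kcal/mol barrier in free energy (harmonic, 1 atm) above the complex of the two partners at ωB97M-V/def2-TZVP//B3LYP-D3(BJ)/def2-SVP in the gas phase.

How far apart do the two zeros lie? Counted from the complex of the two partners the barrier in electronic energy at B3LYP-D3(BJ)/def2-SVP in the gas phase is 7.9 kcal/mol higher than counted from the separated molecules. One caution: in a basis of this size each partner borrows the other's basis functions once the two are close, which lowers the complex and the transition state by a few kcal/mol against the separated molecules (basis-set superposition).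

Where does the step lead? The path shows a reaction energy in electronic energy between the minima at the two ends of the path at B3LYP-D3(BJ)/def2-SVP in the gas phase that comes to 8.8 kcal/mol. The path also shows a reaction energy in electronic energy between the minima at the two ends of the path at ωB97M-V/def2-TZVP//B3LYP-D3(BJ)/def2-SVP in the gas phase that comes to 4.0 kcal/mol.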